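`F[C+]([CH:9]=[CH2:3])[CH:8]=[CH2:2]>>FC1=[CH:8][CH2:2][CH2:3][CH+:9]1`

`c1cc([C+]([CH:9]=[CH2:3])[CH:8]=[CH2:2])co1>>c1cc(C2=[CH:8][CH2:2][CH2:3][CH+:9]2)co1`

Read from left to right, both reactions drawn here are of one class: each is a 4 pi electrocyclic ring closure of a pentadienyl cation.

Both reactions share one five-carbon chain with a positive charge drawn on its central carbon, which carries no label. That carbon is bonded to C8 and C9. C8 ends in the methylene carbon C2, and C9 ends in the methylene carbon C3, so each arm of the chain is a vinyl group, with C8-C2 and C3-C9 drawn as double bonds. In the fluoro member and the 3-furyl member alike, one new bond forms, C3-C2, joining the two ends of the chain, and no bond is drawn as breaking. C3-C9 drops to a single bond, and C8-C2 drops to a single bond. The one group that is changed stands on the central carbon, next to C8 and C9 and two bonds away from each of C2 and C3. The fluoro member carries a fluorine atom there. The 3-furyl member carries a five-membered ring of four carbons and one oxygen, bound through a ring carbon that has no bond to the oxygen. Each product contains a new five-membered carbocycle. In that ring, a double bond joins the group's carbon to C8, the positive charge is drawn on C9, and C2 and C3 are adjacent methylene carbons.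

The level and the medium stay the same throughout: B3LYP-D3(BJ)/def2-SVP, in the gas phase; which barrier is the lower is said only for gaps over 1.0 kcal/mol; both members' barriers are counted from the reactant at its lowest located minimum; the geometries come from B3LYP-D3(BJ)/def2-SVP for both kinds of energy, the harmonic frequencies from the same level; for the free energies every molecule counts as an ideal gas at 1 atm and 298.15 K.

For the fluoro member the barrier in electronic energy is 18.7 kcal/mol, for the 3-furyl member it is 16.1 kcal/mol; between the two lies a gap of 2.6 kcal/mol, the 3-furyl member being the lower.

In free energy the calculation gives 18.9 kcal/mol for the fluoro member and 16.0 kcal/mol for the 3-furyl member: the two lie 2.9 kcal/mol apart, and the 3-furyl member has the lower barrier.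

Going from electronic energy to free energy, the barrier of the fluoro member moves by +0.2 kcal/mol, that of the 3-furyl member by -0.1 kcal/mol; the gap, the 3-furyl member's barrier less the fluoro member's, goes from -2.6 kcal/mol to -2.9 kcal/mol: a move of 0.3 kcal/mol.

Across 45 counted pairs of 32 reactions in this class, barriers move by 0.1 kcal/mol in the median, gaps by 0.2 kcal/mol, each taken without its sign; in eight of ten pairs the gap moves by 0.7 kcal/mol at most; among the 40 pairs with a called gap in electronic energy the order is the same in free energy for 38, the other way round for none and too close to call for 2; this pair is among those counted.

When a further pair of the class is taken up, the estimate of the gap in free energy is the gap in electronic energy, to within 0.7 kcal/mol in eight cases of ten; a barrier's own median move, 0.1 kcal/mol, does not exceed a gap's 0.2 kcal/mol; the 0.7 kcal/mol comes from the spread of the gaps' moves and says nothing of the error of the harmonic treatment.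

This pair's own move of the gap, 0.3 kcal/mol, lies within the 0.7 kcal/mol that covers eight cases of ten; the order of the two holds, with the 3-furyl member the lower in electronic energy as in free energy.

How often such an estimate holds was counted on some computed cases of the class; for further cases it may hold less often.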